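Seeing `O([C@H]1O[C@@H](C(C(=C1)[C@H]([OH:3])c1ccc(F)cc1)=O)COC(C(C)(C)C)=O)C(C)C.c1[n+:5](ccc(N(C)C)c1)[C:8](=O)C.CC(C)C([O-:2])=O>>c1c(F)ccc([C@@H]([O:3][C:8](C)=O)C2=C[C@H](O[C@H](COC(=O)C(C)(C)C)C2=O)OC(C)C)c1.CC(C)C([OH:2])=O.CN(c1cc[n:5]cc1)C`, the forecaster reasoned that the acetyl carbon C8 should be a very strong electrophile. The change drawn is an acyl transfer from an acyl pyridinium ion to an alcohol, with a carboxylate taking the proton. The forecaster saw the structures, the bonds that change, the method and the questions, but no number.

In the substrate, O3 carries H3 and sits on the carbon that bears the fluorophenyl ring and the enone ring. C8 is the carbonyl carbon of the acetyl group, joined to the ring nitrogen N5, and O2 is a carboxylate oxygen of the isobutyrate. O3-C8 forms and O3-H3 breaks at the alcohol. H3-O2 forms at the isobutyrate, and C8-N5 breaks at the pyridinium.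

The forecaster expected a tight ion pair in the gas phase, with the carboxylate against the positive ring. That contact should stabilize the partners strongly. The forecaster argued that the charge separation would be only partly repaid on the climb. The forecaster judged that the pyridine should be a good leaving group. The carboxylate should also be a strong base in the gas phase. The forecaster assumed that reorganization would be the main cost.

For the geometry, the forecaster reasoned that collapse to neutral products should be strongly exergonic. That should place departure of the pyridine fairly early. The forecaster argued that the oxygen would have to be substantially bonded before the nitrogen left. The forecaster therefore pictured C8-N5 moderately stretched beyond a normal length, with O3-C8 as a partial bond.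

Now for what the computed structures say. Behind both geometries and energies stands OrbMol v2, which is a neural network potential. The potential imitates ωB97M-V/def2-TZVPD. A small network trained on related steps at the potential's target DFT level corrected the electronic energies. Barriers count from the reactant-side minimum, in gas-phase electronic energy; at the start of the path the molecules lie together as a single complex.

For the height of the climb, the computation shows a barrier that comes to 6.1 kcal/mol. The blind guess of 12.0 kcal/mol for the barrier ended up 5.9 kcal/mol too high. The step as a whole comes with an energy change of -12.7 kcal/mol from start to end of the path, where the products stay together as one complex. A single arrangement and conformer of the partners was followed, and a lower one may exist.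

Next comes the geometry, and with it a word on terms: GFN2-xTB yielded the bond orders, of Wiberg's kind. Take the proton. Its bond to the alcohol oxygen appears with an O3-H3 distance of 1.00 Å in the path's first minimum and O3-H3 at 1.29 Å at the saddle point. Its bond to the carboxylate oxygen appears with H3-O2 measuring 1.13 Å in the transition state and H3-O2 at 0.98 Å at the product end. These two bonds carry an O3-H3 bond order of 0.29 at the saddle point and an H3-O2 bond order of 0.53.

The bond from the alcohol oxygen to the acetyl carbon shows an O3-C8 bond order of 0.30. Its lengths are O3-C8 at 1.37 Å at the product end of the path and O3-C8 at 1.99 Å in the transition state. The guess of 1.72 Å for O3-C8 ended up 0.27 Å too short.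

That leaves the bond to the ring nitrogen, which shows a C8-N5 bond order of 0.84. Its lengths are C8-N5 at 1.47 Å at the start of the path and C8-N5 at 1.52 Å at the saddle point. The guess of 1.72 Å for C8-N5 ended up 0.20 Å too long. Zero-point energy is left out of the electronic energies, while a hydrogen moves in this step. At the end of this path the pyridine has left the carbon; a shallow tetrahedral adduct on the way is not ruled out at the reference level.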